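I start from what is drawn: `O=[CH:3][C:6](=[O:1])[NH:8]O>>O=[CH2:3].O[N:8]=[C:6]=[O:1]`. C3 is an aldehyde carbon. It carries a double-bonded oxygen and one hydrogen, and its only other neighbour is C6. C6 carries O1 as a carbonyl oxygen and sits between C3 and N8. So two carbonyl carbons stand side by side. N8 carries a hydroxyl group and H8. On the right of the arrow the former H8 sits on C3, and that fragment has two hydrogens on its carbon. The other fragment keeps the hydroxyl group on N8, with N8 double-bonded to C6 and C6 double-bonded to O1.

I list the changes. C3-H8 forms. N8-H8 breaks. C6-C3 breaks. N8-C6 rises to a double bond. One molecule goes in and two come out. H8 has to bridge N8 and C3, and those two atoms share C6 as a neighbour. C3, C6, N8 and H8 make a ring of four atoms in the transition state.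

What should such a step cost, judged from the drawing alone? The forecaster reasoned that a four-atom ring would force the hydrogen to pass between two atoms standing close together. It expected poor orbital overlap at the hydrogen. It also expected a bond between two carbonyl carbons to be weaker than an ordinary single bond. It thought the two fragments would be stabilised by their double bonds. The forecaster concluded with a single figure for the barrier.

And the timing? The forecaster reasoned that N8-H8 was the most polar bond and H8 the lightest mover. It expected H8 to travel toward C3 first. It expected C6-C3 to lengthen only afterwards, with the nitrogen lone pair pushing into C6. The forecaster concluded that the path would run in two stages, with the hydrogen shift on the climb and the carbon-carbon cleavage on the descent. It expected the transition state to lie about midway between the two ends.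

Now I follow the path. I fix my terms first: unless something else is named, an energy here is an electronic energy at B3LYP-D3(BJ)/def2-SVP in the gas phase, and a barrier is counted from the minimum at the reactant end of the path. Bond orders are Wiberg bond orders in the IAO basis and charges are IAO charges. I watch three bonds: C3-H8, N8-H8 and C6-C3. In the calculation, at 4% of the stretch of the path in which the bonds change the electronic energy at B3LYP-D3(BJ)/def2-SVP in the gas phase is 23.9 kcal/mol above the minimum at the reactant end of the path, with C3-H8 at 2.33 Å (bond order 0.00), N8-H8 at 1.03 Å (0.88), C6-C3 at 1.75 Å (0.77).

Now the top of the climb, with the same three bonds. At 49% of that stretch the energy is 82.4 kcal/mol, with C3-H8 at 1.39 Å (bond order 0.38), N8-H8 at 1.38 Å (0.34), C6-C3 at 1.93 Å (0.39). How high is that? The calculation gives a barrier in electronic energy above the minimum at the reactant end of the path at B3LYP-D3(BJ)/def2-SVP in the gas phase that comes to 82.4 kcal/mol. Beside it stands a barrier in electronic energy above the minimum at the reactant end of the path at ωB97M-V/def2-TZVP//B3LYP-D3(BJ)/def2-SVP in the gas phase that comes to 85.0 kcal/mol. The blind forecast of 60.0 kcal/mol for the barrier in electronic energy above the minimum at the reactant end of the path at B3LYP-D3(BJ)/def2-SVP in the gas phase lies 22.4 kcal/mol under the calculated value.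

Where on the stretch is that top? The transition state lies at 49% of the stretch of the path in which the bonds change. The blind forecast that the transition state would be central holds: judged by how far the bond changes have come, the transition state is central.

How do the bonds stand relative to one another? I take each in turn. C6-C3 is half changed at 44% of the stretch of the path in which the bonds change, N8-H8 is half changed at 46% of that stretch, and C3-H8 is half changed at 52% of that stretch. At the transition state, N8-H8 and C6-C3 are about equally far along. On the sequence, the blind forecast that C3-H8 would change before C6-C3 along the path has the numbers leaning against it: they put C6-C3 ahead, though not by enough on every measure for a firm call. Then the shape of the whole path. The forecast that the path would run in two stages does not hold: the path has a single stage.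

I go past the top to one more point and read the same three bonds. At 96% of the stretch of the path in which the bonds change the electronic energy at B3LYP-D3(BJ)/def2-SVP in the gas phase is 56.1 kcal/mol above the minimum at the reactant end of the path, with C3-H8 at 1.10 Å (bond order 0.84), N8-H8 at 1.88 Å (0.02), C6-C3 at 2.28 Å (0.06). At 96% of that stretch the path is not yet at its end: the energy there lies 26.0 kcal/mol above the minimum at the product end of the path. The step has a reaction energy in electronic energy between the minima at the two ends of the path at B3LYP-D3(BJ)/def2-SVP in the gas phase that comes to 30.1 kcal/mol.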